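The labelled reaction `CC(=O)N(C)[C:5]1=[CH:4][C@@H:3]([SiH3:9])[CH:2]=[CH:1]1>>CC(=O)N(C)[C:5]1=[CH:1][C@H:2]([SiH3:9])[CH:3]=[CH:4]1` calls for one bond to be made and one to be broken: Si9-C2 forms and Si9-C3 breaks. The silyl group stands on C3 on the left and on C2 on the right, and the five-membered ring stays closed on both sides. In the same step, C3-C4 rises to a double bond and C1-C5 rises to a double bond, while C2-C1 drops to a single bond and C5-C4 drops to a single bond. C5 carries the nitrogen with its methyl and acetyl groups on both sides. Stripped of labels, the two drawn structures have the same groups in the same ring sequence and differ only in the handedness of the carbon bearing silicon. As drawn, from left to right, this step is a [1,5]-sigmatropic shift of a silyl group around a cyclopentadiene ring.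

The saddle point and the minima on both sides were optimised at B3LYP-D3(BJ)/def2-SVP, and each other level here is a single point on those geometries. How high is the barrier of this one saddle point at each level? How far does the number differ from one basis set to another? What follows is electronic energy at B3LYP-D3(BJ)/def2-SVP in the gas phase wherever nothing else is named, with each barrier counted from the reactant at its lowest located minimum. The two single-point levels are taken in turn, one basis set after the other. Set against B3LYP-D3(BJ)/def2-SVP, B3LYP-D3(BJ)/6-31G(d)//B3LYP-D3(BJ)/def2-SVP moves the barrier, counted from the reactant at its lowest located minimum, by 0.0 kcal/mol, which counts as about the same, both in electronic energy in the gas phase. For the remaining level, set against B3LYP-D3(BJ)/def2-SVP, B3LYP-D3(BJ)/def2-TZVP//B3LYP-D3(BJ)/def2-SVP moves the barrier, counted from the reactant at its lowest located minimum, by 0.2 kcal/mol, which counts as about the same, both in electronic energy in the gas phase.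

Now the barriers themselves, with the geometry's own level at the head. The calculation gives a 14.7 kcal/mol barrier in electronic energy above the reactant at its lowest located minimum at B3LYP-D3(BJ)/def2-SVP in the gas phase. Next comes a 14.7 kcal/mol barrier in electronic energy above the reactant at its lowest located minimum at B3LYP-D3(BJ)/6-31G(d)//B3LYP-D3(BJ)/def2-SVP in the gas phase. The remaining single point yields a 14.6 kcal/mol barrier in electronic energy above the reactant at its lowest located minimum at B3LYP-D3(BJ)/def2-TZVP//B3LYP-D3(BJ)/def2-SVP in the gas phase.

What energy separates the two sides of the step? The pair of minima shows a reaction energy in electronic energy between the separate, relaxed molecules of the two sides at B3LYP-D3(BJ)/def2-SVP in the gas phase that comes to 0.0 kcal/mol. Beside it stands a reaction energy in electronic energy between the separate, relaxed molecules of the two sides at B3LYP-D3(BJ)/6-31G(d)//B3LYP-D3(BJ)/def2-SVP in the gas phase that comes to 0.0 kcal/mol. The remaining single point closes the series with a reaction energy in electronic energy between the separate, relaxed molecules of the two sides at B3LYP-D3(BJ)/def2-TZVP//B3LYP-D3(BJ)/def2-SVP in the gas phase that comes to 0.0 kcal/mol.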